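`C/[N:5]=[N+:9](\C)[N-:2]C(=O)C(F)(F)F.C[C:4]#[CH:1]>>C[N:5]1[N:9](C)[N:2](C(=O)C(F)(F)F)[C:4](C)=[CH:1]1`

`CC[N-:2]/[N+:9](C)=[N:5]/C.C[C:4]#[CH:1]>>CC[N:2]1[N:9](C)[N:5](C)[CH:1]=[C:4]1C`

The two reactions shown share their class: either one, taken from left to right as drawn, is a 1,3-dipolar cycloaddition of an azimine to an alkyne.

The single change between the two structures is the group on N2: a trifluoroacetyl group in the trifluoroacetyl member, an ethyl group in the ethyl member. In each member the left-hand side holds two separate molecules. One is the azimine, an open chain of three nitrogen atoms running N5, N9, N2, with a formal positive charge on N9 and a formal negative charge on N2. The other is propyne, whose C1 carries the terminal hydrogen and whose C4 carries the methyl group. The right-hand side of each member is one molecule, with a five-membered ring made up of N5, N9, N2, C4 and C1, and it carries no formal charges. Two bonds are new on that side: N5-C1 forms and N2-C4 forms. N5-N9, drawn double on the left-hand side, drops to a single bond, and C1-C4, drawn triple on the left-hand side, is drawn double on the right-hand side. The changed group is bonded directly to N2 on both sides: at the end of the chain on the left-hand side, and on the ring atom between N9 and C4 on the right-hand side. N2 is itself an atom whose bonds change.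

Reactants and products keep their gas-phase structures, and the solvent model is applied to these in a single-point calculation; the level B3LYP-D3(BJ)/def2-SVP and electronic energy are common to the four reaction energies; either member's reaction energy is a difference between the separate, relaxed molecules of the two sides: right-hand side less left-hand side; lower means further towards the negative; at 1.0 kcal/mol or less apart, two reaction energies are too close to call.

For the reaction energy in the gas phase the calculation returns -64.5 kcal/mol for the trifluoroacetyl member and -53.5 kcal/mol for the ethyl member; the trifluoroacetyl member's reaction energy is the lower of the two, by 11.0 kcal/mol.

In a conductor-like polarizable continuum model of acetonitrile the reaction energy of the trifluoroacetyl member is -54.8 kcal/mol and that of the ethyl member -48.0 kcal/mol, so that the trifluoroacetyl member lies 6.8 kcal/mol lower.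

The difference, the ethyl member's reaction energy less the trifluoroacetyl member's, is what a formal exchange would cost or give: the ethyl member's reaction forwards together with the trifluoroacetyl member's backwards.

Between the gas phase and the conductor-like model of acetonitrile the shifts in reaction energy are +9.7 kcal/mol for the trifluoroacetyl member, +5.5 kcal/mol for the ethyl member; that takes the difference from +11.0 kcal/mol to +6.8 kcal/mol: a change of 4.2 kcal/mol.

Within the class (570 counted pairs from 377 reactions), 1.4 kcal/mol is the median size of a difference's change, 6.7 kcal/mol that of a reaction energy's shift; in eight pairs out of ten the change is 3.1 kcal/mol or less; of 447 pairs with a lower member in the gas phase, that member is still the lower in the conductor-like model of acetonitrile in 399, the other one in 4, and the call is too close in 44; that count includes this pair.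

If the pair is a new one of this class, carry the difference in the gas phase over unchanged; eight times out of ten the difference in the conductor-like model of acetonitrile lies within 3.1 kcal/mol of that; the ranking is kept in 399 of 447 ranked pairs; for a single reaction energy the median shift is 6.7 kcal/mol, two times the difference's 1.4 kcal/mol or more; agreement between the two settings is counted; the accuracy of the continuum model is a separate matter.

The rule, applied to this pair, misses by 4.2 kcal/mol, outside the 3.1 kcal/mol allowed; the ranking is the same both times: the trifluoroacetyl member lies lower in the gas phase and in the conductor-like model of acetonitrile.

How often such an estimate holds was counted on some computed cases of the class; for further cases it may hold less often.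

On the same geometries the more reliable ωB97M-V/def2-TZVP gives gas-phase reaction energies of -61.5 kcal/mol for the trifluoroacetyl member and -53.4 kcal/mol for the ethyl member.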